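The forecaster saw the drawn structures, the bonds that change, the level and the medium; it saw no number of the calculation. What do those structures offer? Here is the step: `N#Cc1ccc([CH2:7][CH2:4][O:8][CH:9]=[O:1])cc1>>N#Cc1ccc([CH:7]=[CH2:4])cc1.[O:8]=[CH:9][OH:1]`. The step drawn here, read from left to right, is an ester pyrolysis (syn elimination of an acid from a carboxylic or carbonic ester).

Read the labels with care. C7 carries H7 and the aryl ring with its para cyano group, and C4 is the methylene carbon joined to C7 and to O8. O8 is bound to the formyl carbon C9, and C9 carries the carbonyl oxygen O1. H7-O1 forms, while H7-C7 and C4-O8 break. C7-C4 rises to a double bond, O8-C9 gains double-bond character, and C9-O1 drops to a single bond. The reacting atoms H7, C7, C4, O8, C9 and O1 form a ring of six atoms at the transition state.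

What can be inferred from this alone? The forecaster reasoned that the aryl ring should conjugate with the developing double bond. It reasoned that a benzylic H7 should lower the cost somewhat. The forecaster judged that the para cyano group would have a small net influence. The forecaster thought that the hydrogen on C9 would weaken O1 as a nucleophile only slightly. The forecaster concluded that the substituents would move the barrier down by a modest amount. The forecaster expected C4-O8 to be stretched well beyond its normal length. H7-O1 should be only partly made at that point. The forecaster pictured the transferring hydrogen roughly midway between C7 and O1. It concluded that the transition state would be central.

Each of these needs checking, so take the geometry. How long is the carbon-oxygen bond that must break? The calculation has a C4-O8 distance of 1.44 Å at the reactant end of the path and a C4-O8 distance of 1.88 Å at the transition state. The forecast of 2.05 Å for C4-O8 came out 0.17 Å too long.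

Where does H7 stand? The optimised structures give an H7-C7 distance of 1.10 Å at the reactant end of the path and an H7-C7 distance of 1.39 Å at the transition state. On the oxygen side, the path ends with an H7-O1 distance of 0.98 Å at the product end of the path, and the transition state has an H7-O1 distance of 1.24 Å at the transition state. As to H7-O1, the forecast of 1.25 Å for H7-O1 came out 0.01 Å too long, which counts as a hit. The same structure carries an angle H7-C7-C4-O8 of -18° at the transition state.

Lengths need a second measure, and here the charges are IAO charges and the bond orders are of Wiberg's kind, in the IAO basis, at B3LYP-D3(BJ)/def2-SVP. What happens to the charge on the hydrogen? H7 carries a charge of 0.16 e on H7 at the reactant end of the path and a charge of 0.29 e on H7 at the transition state. For C7 the pair is a charge of -0.25 e on C7 at the reactant end of the path and a charge of -0.34 e on C7 at the transition state.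

What do the bonds themselves show? The computed structure has a bond order of 0.42 for H7-O1, a bond order of 0.39 for H7-C7 and a bond order of 0.46 for C4-O8. The bond order of C4-O8 at the transition state, 0.46, is larger than that of H7-C7, 0.39. Around the ring stand a bond order of 1.30 for C7-C4 at the transition state, a bond order of 1.47 for O8-C9 and a bond order of 1.45 for C9-O1.

How far has each breaking or forming bond come? H7-O1 has made 53% of its change in bond order; H7-C7 has made 59% of its change in bond order; C4-O8 has made 50% of its change in bond order. On average the three forming and breaking bonds stand at 54% of their change in bond order. The blind forecast that the transition state would be central holds: this is a central transition state. The path runs in one stage.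

That leaves the energy, and its terms must be fixed. What follows is electronic energy at ωB97M-V/def2-TZVP on geometries from B3LYP-D3(BJ)/def2-SVP in the gas phase wherever nothing else is named, with each barrier counted from the reactant at its lowest located minimum. What is the balance between the two ends? The calculation assigns the step a reaction energy of 16.1 kcal/mol in electronic energy between the separate, relaxed molecules of the two sides at ωB97M-V/def2-TZVP//B3LYP-D3(BJ)/def2-SVP in the gas phase.

Does a surrounding medium matter to the barrier? Going from the gas phase to the SMD (solvation model based on density) continuum model of acetonitrile at B3LYP-D3(BJ)/def2-SVP, in electronic energy, moves the barrier, counted from the reactant at its lowest located minimum, by 0.1 kcal/mol, which counts as about the same. Going from the gas phase to the SMD (solvation model based on density) continuum model of toluene at B3LYP-D3(BJ)/def2-SVP, in electronic energy, moves the barrier, counted from the reactant at its lowest located minimum, by 0.2 kcal/mol, which counts as about the same.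

And how much depends on the functional? Keeping the structures of the saddle point and of the minima on both sides as B3LYP-D3(BJ)/def2-SVP gave them, the barrier in electronic energy above the reactant at its lowest located minimum in the gas phase is 44.8 kcal/mol at B3LYP-D3(BJ)/def2-SVP, 44.8 kcal/mol at B3LYP-D3(BJ)/def2-TZVP, 50.8 kcal/mol at M06-2X/def2-TZVP, 45.9 kcal/mol at PBE0-D3(BJ)/def2-SVP and 49.4 kcal/mol at ωB97M-V/def2-TZVP. The blind forecast of 43.0 kcal/mol for the barrier in electronic energy above the reactant at its lowest located minimum at ωB97M-V/def2-TZVP//B3LYP-D3(BJ)/def2-SVP in the gas phase came out 6.4 kcal/mol too low.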